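The forecaster could see the two drawn structures, `[H]/N=[C:2]([CH:3]=C)/[N:5]=[N:9]/C` on the left and `[H]/N=[C-:2]/[N+:5]([CH:3]=C)=[N:9]/C` on the right, and the bonds that change. It saw no energy, no distance and no optimised geometry. The drawing itself says this much: the vinyl carbon C3 is attached to C2 in the starting material and to N5 in the product. C2-C3 breaks and C3-N5 forms, and C2 and N5 are direct neighbours. In the product C2 carries a formal negative charge and N5 a formal positive one, while the imine nitrogen stays doubly bonded to C2.

From that, the forecaster pictured a bridged arrangement with the migrating carbon partly bonded to both neighbours. It reasoned that nothing else in the molecule would help the shift along. The forecaster thought the cost would come from stretching a strong carbon-carbon single bond while a nitrogen of the azo group takes on a third substituent and a positive charge. It reasoned that neither new charge would be well stabilised without a surrounding medium. The vinyl group, it thought, could ease the bridging somewhat as a pi system but could not remove the price of separating charge. The forecaster concluded that the barrier should be high. It expected the product to lie above the starting material, and it inferred that the transition state should be late. To the forecaster, both partial bonds would be stretched, and the forming one would be the shorter of the two.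

Now to the computed geometry of the saddle point. For the new bond to nitrogen, the optimised structure has C3-N5 measuring 1.58 Å at the transition state. The forecast of 1.85 Å for C3-N5 came out 0.27 Å too long. The same bond ends as C3-N5 measuring 1.43 Å at the product end of the path. The old bond to carbon starts as C2-C3 measuring 1.48 Å at the reactant end of the path, and at the top of the path the calculation finds C2-C3 measuring 1.85 Å at the transition state. On this second distance, the forecast of 2.05 Å for C2-C3 came out 0.20 Å too long.

How far have the bonds come by then? A word on the bookkeeping: the bond orders are of Wiberg's kind, in the IAO basis and the charges are IAO charges, at B3LYP-D3(BJ)/def2-SVP. By that count, C3-N5 has made 72% of its change in bond order at the transition state, and C2-C3 has made 61% of its change in bond order. In addition, the two forming and breaking bonds have made 67% of their change in bond order on average. As to where the saddle point lies, the blind forecast that the transition state would be late holds: the saddle point is late.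

What remains is the height of the climb. On conventions, what follows is electronic energy at ωB97M-V/def2-TZVP on geometries from B3LYP-D3(BJ)/def2-SVP in the gas phase wherever nothing else is named, with each barrier counted from the minimum at the reactant end of the path. The vinyl shift comes with a barrier in electronic energy above the minimum at the reactant end of the path at ωB97M-V/def2-TZVP//B3LYP-D3(BJ)/def2-SVP in the gas phase that comes to 79.7 kcal/mol. The blind forecast of 52.0 kcal/mol for the barrier in electronic energy above the minimum at the reactant end of the path at ωB97M-V/def2-TZVP//B3LYP-D3(BJ)/def2-SVP in the gas phase came out 27.7 kcal/mol too low.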